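Start with the groups that sit on and around the reacting atoms in the reaction as drawn: `O=[S:3]1(=O)[CH2:5][CH:10]=[CH:4][CH:8]=[C:2](c2ccccc2Cl)[CH2:9]1>>O=[S:3]=O.Clc1ccccc1[C:2](/[CH:8]=[CH:4]\[CH:10]=[CH2:5])=[CH2:9]`. Sulfur S3 carries two doubly bonded oxygens, and its two remaining neighbours are the carbons C5 and C9. Both of these are methylene carbons, each with two hydrogens and nothing else besides its link to sulfur and its link onward into the ring. The two sides of the sulfur are unlike, though. Next to C5 stands C10, a plain alkene carbon with one hydrogen. Next to C9 stands C2, an alkene carbon that bears the aryl group. That group is a phenyl ring with a chlorine on the ortho carbon, the ring carbon right beside the one joined to C2. The remaining ring atoms, C4 and C8, each carry one hydrogen.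

The step drawn here, read from left to right, is a cheletropic loss of sulfur dioxide from a 2,7-dihydrothiepine 1,1-dioxide to a hexa-1,3,5-triene whose middle double bond is cis along the chain.

As a bench chemist I read the starting material `O=[S:3]1(=O)[CH2:5][CH:10]=[CH:4][CH:8]=[C:2](c2ccccc2Cl)[CH2:9]1` as a seven-membered ring, made up of S3 and six carbons in the order C5, C10, C4, C8, C2, C9. It has two drawn double bonds in the carbon part, one between C10 and C4 and one between C8 and C2, with C4-C8 as the single bond between them. Two bonds break in this step, C5-S3 and C9-S3. Sulfur goes off with both of its oxygens as `O=S=O`, and the six carbons stay linked as the open chain `[CH2:5]=[CH:10]/[CH:4]=[CH:8]\[C:2](=[CH2:9])c1ccccc1Cl`. Of the electrons of those two lost bonds, one pair leaves as the lone pair on sulfur; the other has to end up in the chain, and the drawing shows where. C5-C10 rises to a double bond. C4-C8 rises to a double bond. C2-C9 rises to a double bond. C10-C4 drops to a single bond, and C8-C2 drops to a single bond. C5 and C9 are now the two methylene ends of the triene. The aryl group stays on C2, which now sits between C8 and the terminal carbon C9, and C4-C8 is the middle double bond of the chain.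

How far a bond has come means the share that it has made of its change in Wiberg bond order between the path's two ends; energies are electronic, at B3LYP-D3(BJ)/def2-SVP, in the gas phase, counted from the minimum at the reactant end of the path. The barrier comes to 19.3 kcal/mol, the reaction energy to +11.4 kcal/mol. The saddle point has C5-S3 at 2.52 Å (bond order 0.20) and C9-S3 at 2.20 Å (bond order 0.37). On the mean the two breaking bonds have come 63% of their way at the saddle point; the 106 steps of its class computed alike show a median of 64%, eight of ten between 59% and 67%: this step lies inside that span. Of these steps the half with a reaction energy of +12.3 kcal/mol or under has its saddle points at a median of 63%, the other half at 65%: 2 points apart, the less uphill half the less far along, but step by step the tie is weak (a correlation of +0.47 between reaction energy and progress; under +0.50): in this class the two halves do not part clearly; this step is of the less uphill half. Taken class by class, 167 classes computed alike: the classes' saddle points lie at a median of 26% in the third with the most downhill median reaction energies (-107.9 kcal/mol to -35.0 kcal/mol), 39% in the middle third, 51% in the third at the uphill end (-7.8 kcal/mol to +38.4 kcal/mol); this step's class, at +12.3 kcal/mol, belongs to the last third; for related steps textbooks know this direction, the more downhill the earlier the saddle point, as the Hammond postulate. In this step's class the bonds have come within 5 points of the class's median in eight of ten or more of the steps: so much to allow for on a next step of the class. The def2-SVP basis is too small for the bonds of oxidised sulfur. With the geometries unchanged, a better level, ωB97M-V/def2-TZVP, gives this step a barrier of 35.9 kcal/mol and a reaction energy of +21.8 kcal/mol. At ωB97M-V/def2-TZVP the median reaction energy for this step's class would be about +22 kcal/mol in place of +12.3 kcal/mol.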